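In `[O:7]=[C:2]1[CH2:3][C:9](c2ccccc2)=[C:6](C(F)(F)F)[CH2:8]1`, the trifluoromethyl member, C6 carries the trifluoromethyl group, the neighbouring C9 carries a phenyl ring, and these two carbons share the ring double bond. C2 is the ring carbon that bears the carbonyl oxygen O7, and it is tied to the double bond through two methylene carbons: C3 on the side of C9 and C8 on the side of C6. Each reactant of the series is drawn as a five-membered carbon ring with this same frame.

All four members undergo one reaction, written for the trifluoromethyl member as `FC(F)(F)[C:6]1=[C:9](c2ccccc2)[CH2:3][C:2](=[O:7])[CH2:8]1>>[O+:7]#[C-:2].FC(F)(F)[C:6]([C:9](c1ccccc1)=[CH2:3])=[CH2:8]`. C3-C2 and C8-C2 break, and C2 leaves the ring with O7 as `[C-:2]#[O+:7]`. C2-O7, a double bond in the reactant, is drawn as a triple bond in the small product. C3-C9 rises to a double bond, C6-C8 rises to a double bond, and C9-C6 drops to a single bond. The product is the diene `[CH2:3]=[C:9]([C:6](=[CH2:8])C(F)(F)F)c1ccccc1`, in which C3 and C8 are the terminal methylene carbons, while C9 and C6 are the two inner carbons, still bearing the phenyl ring and the varied group.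

The group on C6 is the one thing that varies. The trifluoromethyl group is bonded to C6 through a carbon carrying three fluorines. In `[O:7]=[C:2]1[CH2:3][C:9](c2ccccc2)=[C:6](c2ncco2)[CH2:8]1` the group is the oxazol-2-yl ring, bonded through the carbon that lies between its nitrogen and its oxygen. In `CCC(=O)[C:6]1=[C:9](c2ccccc2)[CH2:3][C:2](=[O:7])[CH2:8]1` it is the propanoyl group and in `O=C[C:6]1=[C:9](c2ccccc2)[CH2:3][C:2](=[O:7])[CH2:8]1` the formyl group. In these two a carbonyl carbon is bonded to C6, and that carbon bears an ethyl group in the propanoyl member and a hydrogen in the formyl member. As drawn, the members therefore form two pairs: propanoyl and formyl with a carbonyl carbon on C6, trifluoromethyl and oxazol-2-yl with other groups there. In every member the group stands on a carbon bonded to C8, one end of a breaking bond, whereas C3, the end of the other breaking bond, is bonded to C9 with its phenyl ring. The two halves of the ring thus differ as drawn in all four members.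

What is open can be put as questions. How high is the barrier to this loss of a small molecule from the ring, and how widely does it spread across the series? What does the whole reaction cost for each member?

The level is ωB97M-V/def2-TZVP//B3LYP-D3(BJ)/def2-SVP in the gas phase and the energies are given in electronic energy, unless something else is named; a barrier is counted from the reactant at its lowest located minimum. For the pair with the trifluoromethyl and oxazol-2-yl groups, the barrier in electronic energy above the reactant at its lowest located minimum at ωB97M-V/def2-TZVP//B3LYP-D3(BJ)/def2-SVP in the gas phase for the trifluoromethyl member, 56.7 kcal/mol, and that for the oxazol-2-yl member, 57.4 kcal/mol, are about the same. The pair with a carbonyl carbon on C6 comes next: the barrier in electronic energy above the reactant at its lowest located minimum at ωB97M-V/def2-TZVP//B3LYP-D3(BJ)/def2-SVP in the gas phase for the formyl member, 56.2 kcal/mol, is higher than that for the propanoyl member, 55.1 kcal/mol. The four members cover a range of 2.3 kcal/mol between the lowest and the highest value of the barrier in electronic energy above the reactant at its lowest located minimum at ωB97M-V/def2-TZVP//B3LYP-D3(BJ)/def2-SVP in the gas phase in the series.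

What about the energy of the reaction itself, from the ring to the two separate products? In rising order of the reaction energy in electronic energy between the separate, relaxed molecules of the two sides at ωB97M-V/def2-TZVP//B3LYP-D3(BJ)/def2-SVP in the gas phase: the trifluoromethyl member, 25.9 kcal/mol, and the propanoyl member, 26.1 kcal/mol, and the oxazol-2-yl member, 26.7 kcal/mol, about the same; the formyl member, 28.0 kcal/mol.

The saddle point is the next place to look, with its two breaking bonds to C2. By bond order is meant the Wiberg bond order in the IAO basis, at B3LYP-D3(BJ)/def2-SVP. How far has each of the two bonds come, given that one lies on the phenyl side of the ring and the other on the side of the varied group? C3-C2 stands at 59% of its change in bond order at the transition state of the trifluoromethyl member, and C8-C2 stands at 58% of its change in bond order. At the transition state of the trifluoromethyl member, C3-C2 and C8-C2 are about equally far along. Turning to the oxazol-2-yl member, C3-C2 stands at 63% of its change in bond order at the transition state of the oxazol-2-yl member, and C8-C2 stands at 56% of its change in bond order. The carbonyl pair starts with the propanoyl member, where C3-C2 stands at 63% of its change in bond order at the transition state of the propanoyl member, and C8-C2 stands at 57% of its change in bond order. For the formyl member, C3-C2 stands at 67% of its change in bond order at the transition state of the formyl member, and C8-C2 stands at 55% of its change in bond order.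

How evenly do the bonds change at the saddle point? The calculation assigns a synchronicity of 1.00 at the transition state of the trifluoromethyl member and a synchronicity of 0.94 at the transition state of the oxazol-2-yl member. The carbonyl pair carries a synchronicity of 0.95 at the transition state of the propanoyl member and a synchronicity of 0.90 at the transition state of the formyl member.

Where, finally, does each saddle point stand on the way from the ring to the products? On average the two breaking bonds stand at 58% of their change in bond order at the transition state of the trifluoromethyl member, and the transition state of the trifluoromethyl member is central. With the oxazol-2-yl ring on C6, on average the two breaking bonds stand at 59% of their change in bond order at the transition state of the oxazol-2-yl member, and the transition state of the oxazol-2-yl member is central. With the propanoyl group on C6, on average the two breaking bonds stand at 60% of their change in bond order at the transition state of the propanoyl member, and the transition state of the propanoyl member is central. With the formyl group on C6, on average the two breaking bonds stand at 61% of their change in bond order at the transition state of the formyl member, and the transition state of the formyl member is late.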